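Which bonds have to be made and broken in `C[C:1](C)=[N+:8]=[N-:4].CC(C)(C)[C:5]#[C:7]C>>CC(C)(C)[C:5]1=[C:7](C)[C:1](C)(C)[N:8]=[N:4]1`?

The step drawn here, read from left to right, is a 1,3-dipolar cycloaddition of a diazo compound to an alkyne.

Two bonds form, C1-C7 and N4-C5. No pair of bonded atoms comes apart: C1-N8 drops to a single bond, and C7-C5, a triple bond in the alkyne, is a double bond in the product.

What sits at the reacting atoms? In the diazo compound, C1 bears two methyl groups and a double bond to N8, which carries the positive formal charge, and the terminal N4 carries the negative one. In the alkyne, C5 bears a tert-butyl group and C7 a methyl group.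

What is new in the product? A five-membered ring runs through C1, C7, C5, N4 and N8. N8 and N4 bear no formal charge, and C1 now has four single bonds.

Counted from the complex of the two partners: electronic energies, gas phase, geometries from B3LYP-D3(BJ)/def2-SVP throughout.

The barrier of this step: 18.1 kcal/mol at B3LYP-D3(BJ)/def2-SVP; 18.9 kcal/mol at B3LYP-D3(BJ)/def2-TZVP; the move, +0.8 kcal/mol.

The median move among 54 steps of its class computed alike is +0.7 kcal/mol; eight of ten of those steps lie between 0.0 kcal/mol and +1.2 kcal/mol: this step lies inside that span.

The B3LYP-D3(BJ)/def2-TZVP barrier of a next step computed alike is estimated from its B3LYP-D3(BJ)/def2-SVP barrier by adding the class's median, and 0.7 kcal/mol is the allowance: for eight of ten or more of the counted steps the allowance was enough.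

With no median added, this step's two barriers, 18.1 kcal/mol and 18.9 kcal/mol, are 0.8 kcal/mol apart; the sum with the median, 18.8 kcal/mol, is 0.1 kcal/mol off, within the allowance.

This step does not belong to the 54 steps counted.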